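`CO[C:4]1=[C:1](OC(C)(C)C)[CH2:2][S:3](=O)(=O)[CH2:6]1>>CO[C:4]([C:1](OC(C)(C)C)=[CH2:2])=[CH2:6].O=[S:3]=O`

`CO[C:4]1=[C:1](OC(C)C)[CH2:2][S:3](=O)(=O)[CH2:6]1>>CO[C:4]([C:1](OC(C)C)=[CH2:2])=[CH2:6].O=[S:3]=O`

Read from left to right, both reactions drawn here are of one class: each is a cheletropic loss of sulfur dioxide from a 3-sulfolene to a diene.

What stays the same in the tert-butoxy member and the isopropoxy member is the ring and everything that happens to it. Each reactant is a five-membered cyclic sulfone with a carbon-carbon double bond in the ring. The sulfur atom S3 carries two oxygens and is bonded to the methylene carbons C2 and C6; C2 is attached to C1, C6 to C4, and C1 and C4 are joined by the ring double bond. A methoxy group sits on C4. In the same step of both reactions C2-S3 and C6-S3 break, and S3 with its two oxygens becomes sulfur dioxide. C2-C1 rises to a double bond, C4-C6 rises to a double bond, and C1-C4 drops to a single bond. The other product is an open-chain diene with its carbons in the sequence C2, C1, C4, C6. The one change between the members is the alkoxy group on C1. It is bonded through its oxygen to C1, an atom of the ring double bond and the neighbour of C2, which loses its bond to S3. The carbon on that oxygen bears three methyl groups in the tert-butoxy member, and two methyl groups and a hydrogen in the isopropoxy member.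

Each structure is the one optimised at B3LYP-D3(BJ)/def2-SVP, whatever the level of its energy; a gap is called only where it is larger than 1.0 kcal/mol; the kind of energy and the medium stay the same throughout: electronic energy, in the gas phase; for either member a barrier is the height above the reactant at its lowest located minimum. At B3LYP-D3(BJ)/def2-SVP one finds a barrier of 19.4 kcal/mol for the tert-butoxy member and of 18.1 kcal/mol for the isopropoxy member: the isopropoxy member has the lower one, by 1.3 kcal/mol. For the tert-butoxy member the barrier at ωB97M-V/def2-TZVP is 32.1 kcal/mol, for the isopropoxy member it is 32.4 kcal/mol; at 0.3 kcal/mol apart the two are too close to call. Going from B3LYP-D3(BJ)/def2-SVP to ωB97M-V/def2-TZVP, the barrier of the tert-butoxy member moves by +12.7 kcal/mol, that of the isopropoxy member by +14.3 kcal/mol; the gap between the two, counted as the isopropoxy member's barrier less the tert-butoxy member's, changes from -1.3 kcal/mol to +0.3 kcal/mol, by 1.6 kcal/mol. Across 397 counted pairs of 293 reactions in this class, a barrier's move has a median size of 13.9 kcal/mol, a gap's move one of 0.6 kcal/mol, and eight of ten gaps move by no more than 1.1 kcal/mol; counted over the 225 pairs whose gap is called at B3LYP-D3(BJ)/def2-SVP: the same order at ωB97M-V/def2-TZVP in 188, the other order in none, too close to call in 37; this pair is one of those counted. If a further pair of this class is in question, the estimate of the gap at ωB97M-V/def2-TZVP is the gap at B3LYP-D3(BJ)/def2-SVP, to within 1.1 kcal/mol in eight cases of ten; against a gap's 0.6 kcal/mol, a barrier's own median move is 13.9 kcal/mol: twice as much or more; these numbers leave aside how near either level comes to the truth. Worked on this pair: a move of 1.6 kcal/mol, beyond the 1.1 kcal/mol that eight of ten keep; the isopropoxy member has the lower barrier at B3LYP-D3(BJ)/def2-SVP; at ωB97M-V/def2-TZVP the two are too close to call.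

How often such an estimate holds was counted on some computed cases of the class; for further cases it may hold less often.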